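`C[C@@H:5]1[CH:2]=[C:9](C(F)(F)F)[CH2:4][C:8]1=[O:1]>>C/[CH:5]=[CH:2]\[C:9](C(F)(F)F)=[CH2:4].[C-:8]#[O+:1]`

`C[C@@H:5]1[CH:2]=[C:9](c2ccc([N+](=O)[O-])cc2)[CH2:4][C:8]1=[O:1]>>C/[CH:5]=[CH:2]\[C:9](c1ccc([N+](=O)[O-])cc1)=[CH2:4].[C-:8]#[O+:1]`

Read from left to right, both reactions drawn here are of one class: each is a cheletropic loss of carbon monoxide from a cyclic ketone to a diene.

Both reactions share one skeleton and one set of bond changes, and the group on C9 is the single difference between them. In each member the starting material is a ketone with a five-membered ring that holds one carbon-carbon double bond. Going round the ring from the carbonyl carbon C8, which carries O1, we meet C5, C2, C9 and C4, and then come back to C8. C5 bears a methyl group and is the one stereocentre. C2 and C9 are joined by the ring's double bond, and C4 is a plain methylene carbon.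

In both members two bonds break: C5-C8 and C4-C8, the two ring bonds on the carbonyl carbon. No new bond joins atoms that were apart in the ring. C5-C2 rises to a double bond, C9-C4 rises to a double bond, C8-O1 rises to a triple bond, and C2-C9 drops to a single bond.

The trifluoromethyl member carries on C9 a carbon with three fluorines. The 4-nitrophenyl member carries on C9 a benzene ring with a nitro group opposite the point of attachment. C9 keeps all its neighbours, and it is directly bonded to C4, an atom that loses its bond to C8.

The products of each member are carbon monoxide, made of C8 and O1, and an open-chain conjugated diene with the methyl group on C5, the varied group on C9 and C4 as a methylene end.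

No structure is optimised anew for either level: the geometries are those of B3LYP-D3(BJ)/def2-SVP; a barrier means, for both members, the height above the reactant at its lowest located minimum; which barrier is the lower is said only for gaps over 1.0 kcal/mol; all barriers here are electronic energies in the gas phase. For the trifluoromethyl member the barrier at B3LYP-D3(BJ)/def2-SVP is 56.6 kcal/mol, for the 4-nitrophenyl member it is 57.8 kcal/mol: the two lie 1.2 kcal/mol apart, and the trifluoromethyl member has the lower barrier. At B3LYP-D3(BJ)/def2-TZVP, the trifluoromethyl member has a barrier of 52.9 kcal/mol and the 4-nitrophenyl member one of 53.7 kcal/mol; with 0.8 kcal/mol between the two, the barriers are too close to call. The barriers move by -3.7 kcal/mol for the trifluoromethyl member and by -4.1 kcal/mol for the 4-nitrophenyl member between B3LYP-D3(BJ)/def2-SVP and B3LYP-D3(BJ)/def2-TZVP; taken as the 4-nitrophenyl member's barrier less the trifluoromethyl member's, the gap is +1.2 kcal/mol at B3LYP-D3(BJ)/def2-SVP and +0.8 kcal/mol at B3LYP-D3(BJ)/def2-TZVP, a move of 0.4 kcal/mol. Over 320 counted pairs, made of 264 reactions of this class, a single barrier moves by a median of 3.4 kcal/mol, the gap of a pair by a median of 0.2 kcal/mol, signs left aside; eight of ten gaps keep within 0.5 kcal/mol; where the gap is called at B3LYP-D3(BJ)/def2-SVP, in 131 pairs, the order holds at B3LYP-D3(BJ)/def2-TZVP in 107, turns in none and is too close to call in 24; this pair is among those counted. When a further pair of the class is taken up, the gap at B3LYP-D3(BJ)/def2-SVP carries over to B3LYP-D3(BJ)/def2-TZVP as it is, within 0.5 kcal/mol in eight cases of ten; the barriers themselves move at least twice as far: 3.4 kcal/mol in the median against 0.2 kcal/mol; these numbers are on the change of level alone, not on how true either level is. Worked on this pair: a move of 0.4 kcal/mol, within the 0.5 kcal/mol that eight of ten keep; the trifluoromethyl member has the lower barrier at B3LYP-D3(BJ)/def2-SVP; at B3LYP-D3(BJ)/def2-TZVP the two are too close to call.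

How often such an estimate holds was counted on some computed cases of the class; for further cases it may hold less often.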